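Take the reaction as drawn, `[CH:8]#[N+:4][CH2-:7].CO/[CH:1]=[CH:9]/C#N>>CO[C@H:1]1[CH:8]=[N:4][CH2:7][C@@H:9]1C#N`, and look at which groups sit on the reacting atoms. The step drawn here, read from left to right, is a 1,3-dipolar cycloaddition of a nitrile ylide to an alkene. What do you see in the nitrile ylide? You see a chain of three heavy atoms: C8 carries one hydrogen and a triple bond to N4, N4 carries the formal plus charge, and C7 is a methylene end with the formal minus charge. And in the alkene? C1 bears a methoxy group, C9 bears a cyano group, and each carries one hydrogen. Which bonds must form? Two: C8-C1 and C7-C9. Both ends of the chain are joined to the alkene carbons, so a five-membered ring closes, and C1-C9 drops to a single bond. The triple bond at C8 is a double bond in the product, and the formal charges are gone. C1 and C9 are stereocentres there, as drawn. A barrier is counted from the separated molecules; every barrier here is an electronic energy at B3LYP-D3(BJ)/def2-SVP; a solvent model enters by single points alone, on the geometries optimised in the gas phase. For this step a barrier of 4.2 kcal/mol in the gas phase stands beside one of 5.9 kcal/mol in a conductor-like polarizable continuum model of acetonitrile; that makes a shift of +1.7 kcal/mol. Looking at all 166 counted steps of this class, the median of the shifts is +1.8 kcal/mol, and +0.8 kcal/mol to +2.7 kcal/mol is the span of eight in ten; this step belongs to those counted and lies within that span. If a further step of this class is in question, to get the barrier in the conductor-like model of acetonitrile, add 1.8 kcal/mol to the one in the gas phase, the margin being 1.0 kcal/mol (so far does the span reach from its median); the margin takes up the spread of the shift: how near a continuum model comes to a real solvent is another matter; more than half of the median shift is margin here (1.0 kcal/mol of 1.8 kcal/mol): the direction carries to a further step, the size much less so. This step's barrier by the rule is 4.2 kcal/mol plus 1.8 kcal/mol, which is 6.0 kcal/mol; computed in the conductor-like model of acetonitrile, the barrier is 5.9 kcal/mol, a distance of 0.1 kcal/mol, inside the margin; without the 1.8 kcal/mol of the rule the gap is 1.7 kcal/mol.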